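`C=C/[CH:6]=[CH:8]\[CH:1]=[CH:2]/[CH2:4]c1ccc(F)cc1>>C=C[CH2:6]/[CH:8]=[CH:1]\[CH:2]=[CH:4]\c1ccc(F)cc1`

`C=C/[CH:6]=[CH:8]\[CH:1]=[CH:2]/[CH2:4]c1ncco1>>C=C[CH2:6]/[CH:8]=[CH:1]\[CH:2]=[CH:4]\c1ncco1`

Each of the two reactions drawn here, read from left to right, is a [1,5]-sigmatropic hydrogen shift.

Both reactions share one open carbon chain and one set of reacting atoms. In the 4-fluorophenyl member and in the oxazol-2-yl member alike, the reactant is a conjugated triene: a terminal vinyl group stands on C6, double bonds join C6 to C8 and C1 to C2, a single bond joins C8 to C1, and C2 is bonded to the methylene carbon C4, which carries H4. In both, H4-C4 breaks and H4-C6 forms. C8-C6 drops to a single bond, C2-C1 drops to a single bond, C1-C8 rises to a double bond and C4-C2 rises to a double bond. The two members differ in one group, and that group sits on C4, the atom whose bond to H4 breaks. The 4-fluorophenyl member carries there a benzene ring with fluorine opposite the point of attachment. The oxazol-2-yl member carries a five-membered ring of three carbons, one nitrogen and one oxygen, attached through the carbon between the nitrogen and the oxygen. Each product has C6 as a methylene carbon bearing the former H4 and the vinyl group, and a conjugated diene running from C8 to C4, with the varied group on its terminal atom C4.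

Electronic energy and the gas phase hold for every barrier here; each structure is the one optimised at B3LYP-D3(BJ)/def2-SVP, whatever the level of its energy; gaps of 1.0 kcal/mol or less are left uncalled; for either member a barrier is the height above the reactant at its lowest located minimum.

The barriers at B3LYP/def2-SVP are 38.9 kcal/mol for the 4-fluorophenyl member and 37.7 kcal/mol for the oxazol-2-yl member: the two lie 1.2 kcal/mol apart, and the oxazol-2-yl member has the lower barrier.

The 4-fluorophenyl member comes to a barrier of 35.9 kcal/mol at B3LYP-D3(BJ)/def2-SVP, the oxazol-2-yl member to one of 35.3 kcal/mol: 0.6 kcal/mol apart, and so too close to call.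

The barriers move by -3.0 kcal/mol for the 4-fluorophenyl member and by -2.4 kcal/mol for the oxazol-2-yl member between B3LYP/def2-SVP and B3LYP-D3(BJ)/def2-SVP; the oxazol-2-yl member's barrier less the 4-fluorophenyl member's makes a gap of -1.2 kcal/mol before the change and of -0.6 kcal/mol after, a move of 0.6 kcal/mol.

Over 146 counted pairs, made of 105 reactions of this class, 1.9 kcal/mol is the median size of a barrier's move and 0.4 kcal/mol that of a gap's; eight of ten gaps move by 0.8 kcal/mol or less; of the 59 pairs whose gap is called at B3LYP/def2-SVP, the order is kept at B3LYP-D3(BJ)/def2-SVP by 51, turned round by none and too close to call for 8; this pair is among those counted.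

If a further pair of this class is in question, carry the gap over from B3LYP/def2-SVP to B3LYP-D3(BJ)/def2-SVP unchanged and allow 0.8 kcal/mol, which covers eight cases of ten; the barriers themselves move at least twice as far: 1.9 kcal/mol in the median against 0.4 kcal/mol; what is counted is how the change of level carries through a pair, not the error of either level.

This pair's own move of the gap, 0.6 kcal/mol, lies within the 0.8 kcal/mol of eight in ten; and the order that is called at B3LYP/def2-SVP cannot be called at B3LYP-D3(BJ)/def2-SVP.

How often such an estimate holds was counted on some computed cases of the class; for further cases it may hold less often.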